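In the reactant `C[C:2]([O:9][C@@H:6](CO)[CH:7]=[CH2:1])=[CH2:8]` the oxygen O9 links two carbon fragments. On one side stands C2, which bears a methyl group and a double bond to the methylene end C8. On the other side stands C6, a stereocentre that carries a hydroxymethyl group and the vinyl group made of C7 and C1. Read from C8 through C2, O9, C6 and C7 to C1, the six atoms form a chain with a double bond at each end and the bond O9-C6 in the middle. The product `C[C:2](=[O:9])[CH2:8][CH2:1]/[CH:7]=[CH:6]\CO` shows what becomes of this chain. C8-C1 forms, and O9-C6 breaks. C2-O9 rises to a double bond, that of a methyl ketone, while C8-C2 drops to a single bond. C6-C7 rises to a double bond, which now carries the hydroxymethyl group at one end, and C7-C1 drops to a single bond. All six changes belong to the same step. At the saddle point the reacting atoms form a ring of six atoms, in the boat shape. The saddle point and the minima on both sides were optimised at B3LYP-D3(BJ)/def2-SVP in the gas phase; every other level is a single point on those structures. How high does the saddle point lie above the reactant, and how does the product lie against it? The convention comes before the numbers: unless something else is named, an energy here is an electronic energy at B3LYP-D3(BJ)/def2-SVP in the gas phase, and a barrier is counted from the reactant at its lowest located minimum. The optimisation yields a barrier in electronic energy above the reactant at its lowest located minimum at B3LYP-D3(BJ)/def2-SVP in the gas phase that comes to 26.9 kcal/mol. Across the step it gives a -20.6 kcal/mol reaction energy in electronic energy between the separate, relaxed molecules of the two sides at B3LYP-D3(BJ)/def2-SVP in the gas phase. What do the two other levels make of the same step? With the second level the calculation arrives at a barrier in electronic energy above the reactant at its lowest located minimum at PBE0-D3(BJ)/def2-TZVP//B3LYP-D3(BJ)/def2-SVP in the gas phase that comes to 29.8 kcal/mol. As for the shift, going from B3LYP-D3(BJ)/def2-SVP to PBE0-D3(BJ)/def2-TZVP//B3LYP-D3(BJ)/def2-SVP, in electronic energy in the gas phase, raises the barrier, counted from the reactant at its lowest located minimum, by 2.9 kcal/mol. The two sides are here separated by a -20.8 kcal/mol reaction energy in electronic energy between the separate, relaxed molecules of the two sides at PBE0-D3(BJ)/def2-TZVP//B3LYP-D3(BJ)/def2-SVP in the gas phase. The third level assigns the step a barrier in electronic energy above the reactant at its lowest located minimum at ωB97M-V/def2-TZVP//B3LYP-D3(BJ)/def2-SVP in the gas phase that comes to 34.4 kcal/mol. Against the level of the optimisation, going from B3LYP-D3(BJ)/def2-SVP to ωB97M-V/def2-TZVP//B3LYP-D3(BJ)/def2-SVP, in electronic energy in the gas phase, raises the barrier, counted from the reactant at its lowest located minimum, by 7.5 kcal/mol. For the two sides this level returns a -19.5 kcal/mol reaction energy in electronic energy between the separate, relaxed molecules of the two sides at ωB97M-V/def2-TZVP//B3LYP-D3(BJ)/def2-SVP in the gas phase.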